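The forecaster had the structures, the bonds that change, the level and the medium. It had no number of the calculation. I start where it started, with the drawing: `COC[N:4]=[N+:8]=[N-:3].C[C:9]#[C:1]c1ccoc1>>COC[n:4]1[n:8][n:3][c:1](-c2ccoc2)[c:9]1C`.

The step drawn here, read from left to right, is a 1,3-dipolar cycloaddition of an azide to an alkyne.

Partner A is `COC[N:4]=[N+:8]=[N-:3]`, which bears N3, N4 and N8, and partner B is `C[C:9]#[C:1]c1ccoc1`, which bears C1 and C9. I read the atoms off. In partner A the methoxymethyl group stands on N4, N8 is the middle nitrogen and N3 is the terminal one. In partner B a methyl group stands on C9 and a furan ring stands on C1. Two bonds form, N4-C9 and N3-C1. The drawn product carries a new five-membered ring of three nitrogens and two carbons. That much is on the page.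

Now the forecaster's line of thought. The forecaster reasoned that the barrier would come from the cost of bending the azide and the alkyne toward the ring against the gain from the two incipient bonds. It expected the internal alkyne to lift the barrier somewhat and the conjugating furan to moderate it. The forecaster thought that the furan would polarize the alkyne and leave C1 as the richer terminus. It mistook N3 for the more nucleophilic end of the azide, which is in fact the substituted nitrogen N4, and reasoned that N3 should reach C1 at the shorter distance. The forecaster expected contact between the methoxymethyl group and the methyl on C9 to keep N4-C9 the longer bond. It judged that both bonds would stand clear of their final lengths. It concluded that the transition state should lie in the central region of the path.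

I open the calculation now, one question at a time. What kind of path is this? The path runs in one stage. The saddle point comes with a single imaginary frequency of 388i cm-1. I look at what moves in that mode. N4-C9 makes up 39% of the stretching of the two forming bonds in the imaginary mode, and N3-C1 makes up 61% of the stretching of the two forming bonds in the imaginary mode.

Now the distances, one bond at a time. I take the methyl end of the alkyne, where the optimised structure has N4-C9 measuring 2.22 Å at the transition state. The forecast of 2.30 Å for N4-C9 turned out 0.08 Å too long, which counts as a hit.

I move to the furan end, and there the structure has N3-C1 measuring 2.19 Å. The forecast of 2.15 Å for N3-C1 turned out 0.04 Å too short, which counts as a hit.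

I set the two against each other: N4-C9 at the transition state, 2.22 Å, and N3-C1, 2.19 Å, are about the same. For scale I go to the product end of the path, with N4-C9 measuring 1.37 Å at the product end of the path and N3-C1 measuring 1.37 Å.

Distances alone leave me short of an answer, and I want a second measure. How far have these bonds come? By bond order is meant the Wiberg bond order in the IAO basis, by charge the IAO charge, at B3LYP-D3(BJ)/def2-SVP. The saddle point has N4-C9 with a bond order of 0.26 at the transition state and N3-C1 with a bond order of 0.29. The two bonds of the alkyne and azide frame stand beside them, with C9-C1 with a bond order of 2.40 and N8-N3 with a bond order of 2.14. I convert the new bonds into progress. N4-C9 has made 21% of its change in bond order, and N3-C1 has made 22% of its change in bond order. On average the two forming bonds stand at 22% of their change in bond order. I also note a synchronicity of 0.97 at the transition state. The blind forecast that the transition state would be central does not hold: this is an early transition state.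

That leaves the energies. The level is ωB97M-V/def2-TZVP//B3LYP-D3(BJ)/def2-SVP in the gas phase, the energies are given in electronic energy and a barrier is counted from the separated molecules, unless something else is named. I begin with the balance of the whole step, which is a reaction energy that comes to -74.0 kcal/mol in electronic energy between the separate, relaxed molecules of the two sides at ωB97M-V/def2-TZVP//B3LYP-D3(BJ)/def2-SVP in the gas phase.

Next, the price of reaching the saddle point. Partner A asks for 18.4 kcal/mol of electronic energy to distort partner A into its transition-state shape at B3LYP-D3(BJ)/def2-SVP in the gas phase.

Partner B asks for 11.0 kcal/mol of electronic energy to distort partner B into its transition-state shape at B3LYP-D3(BJ)/def2-SVP in the gas phase.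

Against those bills stands an electronic interaction energy of -14.9 kcal/mol between the two distorted partners at the transition state at B3LYP-D3(BJ)/def2-SVP in the gas phase.

Now the height itself, in two figures. The calculation gives a 14.6 kcal/mol barrier in electronic energy above the separated molecules at B3LYP-D3(BJ)/def2-SVP in the gas phase.

The figure I settle on is a 20.3 kcal/mol barrier in electronic energy above the separated molecules at ωB97M-V/def2-TZVP//B3LYP-D3(BJ)/def2-SVP in the gas phase. The blind forecast of 27.5 kcal/mol for the barrier in electronic energy above the separated molecules at ωB97M-V/def2-TZVP//B3LYP-D3(BJ)/def2-SVP in the gas phase turned out 7.2 kcal/mol too high.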